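Start with the groups at the reacting atoms in `C[B@@H-:3](c1ccccc1F)[N+:1](C)=[CH2:9]>>C[B:3](c1ccccc1F)[N:1](C)[CH3:9]`: on the left, B3 has four neighbours, namely a methyl group, an ortho-fluorophenyl group, H3 and N1. The fluorine stands on the ring carbon next to the one bonded to B3. N1 carries a methyl group and is double-bonded to C9, a methylene end. As drawn, from left to right, this step is a hydride shift from boron to carbon in the Lewis adduct of a borane and an imine. The step starts from the Lewis adduct of the borane and the imine, and the B-N bond stays; the saddle point and the path are computed here for that adduct alone, in the gas phase. The reactant is one molecule with no net charge, drawn with two formal charges: minus on B3 and plus on N1. B3 and C9 are both bonded to N1, so H3 passes from one neighbour of N1 to the other, within the same molecule. B3-H3 breaks and H3-C9 forms. C9-N1 drops to a single bond. In the product, C9 is a methyl group carrying the former H3, N1 bears two methyl groups beside B3, and B3 has three neighbours and no hydrogen. Neither B3 nor N1 has a formal charge there. In the steps of this class one molecule passes through the saddle point; either barrier is a height above the reactant at its lowest located minimum; energies, harmonic frequencies and geometries are from B3LYP-D3(BJ)/def2-SVP, gas phase. The zero-point energy is the vibrational energy left at absolute zero; the saddle point's share less the starting point's is added to the electronic barrier. This step's barrier: 30.4 kcal/mol in electronic energy, 29.0 kcal/mol with zero-point energy; the correction is -1.4 kcal/mol. 108 steps of the class are counted: their median correction is -1.4 kcal/mol, and four of five run from -1.7 kcal/mol to -0.9 kcal/mol; this step's correction lies inside that range. Expect a further step's barrier with zero-point energy to be its electronic barrier less 1.4 kcal/mol, with a margin of 0.5 kcal/mol, as in at least four of five counted steps of the class. Here: 29.0 kcal/mol with the median correction, 29.0 kcal/mol by the calculation: 0.0 kcal/mol apart, inside the margin.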